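Notes to self on the ring closure of `[CH2:8]=[NH+:7][CH2-:1]` with `C=[C-:3][C:2](C)=[NH2+]`.

The reacting atoms make a ring of five: C1, N7 and C8 from the one partner, C2 and C3 from the other. With labels the partners are `[CH2:8]=[NH+:7][CH2-:1]` and `C=[C-:3][C:2](C)=[NH2+]`, and the product is `C=[C:3]1[C:2](C)(N)[CH2:1][NH:7][CH2:8]1`. In the three-atom partner N7 stands in the middle, carries the formal positive charge and one hydrogen, and is flanked by two methylene carbons; C1 is drawn with the negative charge and C8 with the double bond to N7. In the other partner C3 is drawn as the carbanion, bonded to an outer methylene group by a double bond and to C2. C2 bears a methyl group and the doubly bonded, positively charged nitrogen group.

What must happen, read straight off the drawings: C2-C1 forms and C8-C3 forms, two new bonds between carbons, and these close the five-membered ring. C8-N7 drops to a single bond, and so does the bond from C2 to its nitrogen. In the product all formal charges are gone, C2 is a ring carbon with a methyl group and an amino group, and C3 keeps its double bond to the methylene group outside the ring.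

Questions to carry along the path. How long are the two forming bonds at the start of the stretch in which the bonds change, and what is the energy there? Where on that stretch is the transition state? What do C2-C1 and C8-C3 look like at that place? Does everything happen in a single sweep? How high is the barrier?

Two conventions, so that I can still read this later. For the energies: unless something else is named, an energy here is an electronic energy at B3LYP-D3(BJ)/def2-SVP in the gas phase, and a barrier is counted from the complex of the two partners. For the bonds: bond orders are Wiberg bond orders in the IAO basis.

Start at the reactant end and look at the two carbon-carbon gaps that have to close. The calculation gives this starting picture: 2% into the stretch of the path in which the bonds change, the electronic energy at B3LYP-D3(BJ)/def2-SVP in the gas phase stands at 7.0 kcal/mol above the complex of the two partners; C2-C1 is 2.91 Å long (bond order 0.05), C8-C3 is 2.75 Å long (0.06).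

Next thing to find is the top of the profile. According to the calculation, the transition state comes at 26% of the stretch of the path in which the bonds change. By the same calculation, judged by how far the bond changes have come, the transition state is early.

Now look at the same two distances and their bond orders at that place. There the calculation finds that 26% into the stretch of the path in which the bonds change, the electronic energy at B3LYP-D3(BJ)/def2-SVP in the gas phase stands at 10.3 kcal/mol above the complex of the two partners; C2-C1 is 2.70 Å long (bond order 0.17), C8-C3 is 2.37 Å long (0.25).

On the question of a single sweep, along the path the bonds change in one stage.

Then the height. For the path itself the calculation gives a 10.3 kcal/mol barrier in electronic energy above the complex of the two partners at B3LYP-D3(BJ)/def2-SVP in the gas phase. On the same geometries the calculation gives a 10.8 kcal/mol barrier in electronic energy above the complex of the two partners at ωB97M-V/def2-TZVP//B3LYP-D3(BJ)/def2-SVP in the gas phase.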